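The forecaster thought first of a four-centre fragmentation when it saw the structures. Let us put those structures on the board ourselves. The reactant is `C[CH:9]([CH:3]=O)[NH:7][NH:4]N`, and the products are `[H]/[N:7]=[CH:9]/C` and `N[NH:4][CH:3]=O`. In the reactant C9 carries a methyl group, the formyl carbon C3 and the nitrogen N7, and N7 is bonded to N4. Comparing the two sides, N4-C3 forms, C9-C3 breaks and N7-N4 breaks. The drawn structures show that C9-N7 rises to a double bond. The four atoms C3, C9, N7 and N4 make up the ring of the transition state.

Now the forecaster's argument. The forecaster reasoned that a weak nitrogen-nitrogen bond and a carbon-carbon bond would be exchanged for an amide-like carbon-nitrogen bond and a carbon-nitrogen double bond. It reasoned that the lone pair on N4 could attack the carbonyl carbon within the plane of the formyl group (a mistake, since such an attack comes from above or below that plane), and that the lone pair on N7 could help to push that group out. The forecaster argued that this character should take away part of the usual cost of a four-centre rearrangement. It expected the four-membered arrangement with two breaking bonds to keep a price all the same. For the geometry, the forecaster expected C9-C3 to be stretched beyond its normal length at the transition state. It expected N4-C3 to be somewhat shorter than that, since it thought the attack of the nitrogen lone pair would have come a good distance. On the position of the transition state, the forecaster expected a central one.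

We turn to the saddle point itself. The calculation gives 1.59 Å for N4-C3 and 1.80 Å for C9-C3 and 1.98 Å for N7-N4 at the transition state. To talk about how much each bond has changed we need a convention: bond orders are Wiberg bond orders in the IAO basis and charges are IAO charges, at B3LYP-D3(BJ)/def2-SVP on the data set's geometries. On the forming bond and the carbon-carbon bond: N4-C3 has made 58% of its change in bond order at the transition state, and C9-C3 has made 38% of its change in bond order. On the nitrogen-nitrogen bond: N7-N4 has made 55% of its change in bond order. The calculation also gives C9-N7 with a bond order of 1.26. Over the ring as a whole, on average the three forming and breaking bonds stand at 50% of their change in bond order.

Now we need energies, and here is how we quote them: the level is B3LYP-D3/TZVP in the gas phase and the energies are given in electronic energy, unless something else is named; a barrier is counted from the reactant as the data set optimised it on its own. The RGD1 data set reports no path followed from this saddle point at a DFT level; it assigned the saddle point to this reaction with a trained classifier; the energies, at B3LYP-D3/TZVP, are the set's own, and the bond orders and charges are ours, at B3LYP-D3(BJ)/def2-SVP on the set's geometries. For the forward direction the calculation gives a 56.1 kcal/mol barrier in electronic energy at B3LYP-D3/TZVP in the gas phase (above the reactant as the data set optimised it on its own). Between the two sides the calculation gives a reaction energy in electronic energy at B3LYP-D3/TZVP in the gas phase (between the molecules of the two sides, each as the data set optimised it on its own) that comes to -20.9 kcal/mol. For the way back the calculation gives a reverse barrier of 77.0 kcal/mol in electronic energy at B3LYP-D3/TZVP in the gas phase (above the separate products, each as the data set optimised it on its own).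

That leaves the items one by one. On the barrier: the blind forecast of 32.0 kcal/mol for the barrier in electronic energy at B3LYP-D3/TZVP in the gas phase (above the reactant as the data set optimised it on its own) lies 24.1 kcal/mol under the calculated value. On the forming bond: the blind forecast of 1.95 Å for N4-C3 at the transition state is 0.36 Å longer than the calculated value. On the breaking carbon-carbon bond: the forecast of 2.05 Å for C9-C3 is 0.25 Å longer than the calculated value. On the position of the transition state: the blind forecast that the transition state would be central holds: the saddle point is central.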